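Which bonds change in `COC(=O)[N-:2]/[N+:6](C)=[N:3]/C.C1CC1[C:7]#[CH:4]>>COC(=O)[N:2]1[N:6](C)[N:3](C)[CH:4]=[C:7]1C1CC1`, what barrier does this step carry, and what does that say for a next step of its class? As drawn, from left to right, this step is a 1,3-dipolar cycloaddition of an azimine to an alkyne.

Two bonds have to be made: N3-C4 and N2-C7. No bond has to be broken outright. N3-N6 drops to a single bond, C4-C7 drops to a double bond, and N6-N2 is drawn as a single bond on both sides of the arrow.

The azimine `C/[N:3]=[N+:6](\C)[N-:2]C(=O)OC` is an open chain of three nitrogen atoms, N3, N6 and N2. N3, at one end, carries a methyl group and is joined to N6 by the drawn double bond. N6, in the middle, carries a methyl group of its own and the formal positive charge. N2, at the other end, carries the formal negative charge and a methoxycarbonyl group.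

The alkyne `[CH:4]#[C:7]C1CC1` offers the two carbon atoms of its triple bond. C4 is the terminal carbon and carries one hydrogen. C7 is the inner carbon and carries a cyclopropyl group.

The ends of the nitrogen chain pair with the alkyne carbons as drawn: N3, with its methyl group, bonds to the hydrogen-bearing C4, and N2, with its methoxycarbonyl group, bonds to the cyclopropyl-bearing C7. At the saddle point the reacting atoms form a ring of five atoms.

The product `COC(=O)[N:2]1[C:7](C2CC2)=[CH:4][N:3](C)[N:6]1C` has a new ring of N2, N6, N3, C4 and C7, carries no formal charges, and keeps C4-C7 as its one ring double bond.

The geometries come from B3LYP-D3(BJ)/def2-SVP; the barriers, electronic energies in the gas phase, count from the separated molecules. This step's barrier reads 5.9 kcal/mol at B3LYP-D3(BJ)/def2-SVP and 11.9 kcal/mol at ωB97M-V/def2-TZVP, a move by +6.0 kcal/mol. In its class, 255 steps computed alike, the same change comes to +6.0 kcal/mol in the median and to between +3.8 kcal/mol and +7.3 kcal/mol in eight of ten: this step lies inside that span. What to allow for on a next step of this class computed alike: 2.2 kcal/mol around the barrier at B3LYP-D3(BJ)/def2-SVP with the class's median added, as in eight of ten or more of these steps. Tried on this step: 11.9 kcal/mol expected, 11.9 kcal/mol found at ωB97M-V/def2-TZVP: off by 0.0 kcal/mol, inside the allowance.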